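`C[n:5]1[nH][cH:7][n:4][c:3]1=O`

Let us draw the ring of four atoms in which everything changes: N5, C3, N4 and C7. In the reactant `C[n:5]1[nH][cH:7][n:4][c:3]1=O` these atoms belong to a five-membered ring. N5 bears the methyl group and is bonded to C3, the carbonyl carbon. C3 is bonded to N4, N4 to C7, and C7 returns to N5 only through the ring nitrogen that bears a hydrogen. In the product `C[N:5]1N[CH:7]1[N:4]=[C:3]=O` we find a three-membered ring made of N5, that same nitrogen and C7, and an isocyanate group hanging from C7 through N4.

So what has to change between the two drawings? N5-C7 forms, and that closes the small ring. N5-C3 breaks, and that opens the five-membered ring. C7-N4 drops to a single bond, and C3-N4 rises to a double bond. N5 thus exchanges one carbon neighbour for another, with N4 bridging the two carbons.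

How does N5 sit between its two carbons at the saddle point? The calculation gives lengths of 1.69 Å for N5-C7 and 1.63 Å for N5-C3 at the transition state. To put a share on each bond we need a convention: bond orders are Wiberg bond orders in the IAO basis and charges are IAO charges, at B3LYP-D3(BJ)/def2-SVP on the data set's geometries. On the new bond, N5-C7 has made 57% of its change in bond order at the transition state, and on the old one, N5-C3 has made 38% of its change in bond order. What of the two bonds that flank N4? There the calculation gives a bond order of 1.26 for C7-N4 and a bond order of 1.33 for C3-N4. Which side does the saddle point look like, then? On the whole, on average the two forming and breaking bonds stand at 47% of their change in bond order, and this is a central transition state.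

Where does the charge sit while N5 holds both carbons? The calculation places -0.14 e on N5 at the transition state and 0.51 e on C3.

Now we ask what this costs, and for that we fix our terms: what follows is electronic energy at B3LYP-D3/TZVP in the gas phase wherever nothing else is named, with each barrier counted from the reactant as the data set optimised it on its own. The energies are the RGD1 data set's own, at B3LYP-D3/TZVP; the set assigned the saddle point to this reaction with a trained classifier and reports no path followed from it at a DFT level; bond orders and charges are ours, at B3LYP-D3(BJ)/def2-SVP on the data set's geometries. How high is the climb? The calculation gives a barrier of 79.8 kcal/mol in electronic energy at B3LYP-D3/TZVP in the gas phase (above the reactant as the data set optimised it on its own). How do the two sides compare? For that the calculation gives a reaction energy of 31.4 kcal/mol in electronic energy at B3LYP-D3/TZVP in the gas phase (between the molecules of the two sides, each as the data set optimised it on its own). And the way back, from the three-membered ring to the five-membered one? For that direction the calculation gives a reverse barrier of 48.4 kcal/mol in electronic energy at B3LYP-D3/TZVP in the gas phase (above the product as the data set optimised it on its own).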